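The forecaster thought first of what stands on the two sides of the arrow. They are these: `C[C:11]1=[C:5](C=O)[C@@H:8]2[C:6](=O)[O:9][C@H:10]1[CH:4]=[CH:1]2>>O=[C:6]=[O:9].C[c:11]1[cH:10][cH:4][cH:1][cH:8][c:5]1C=O`. What can be read from the drawing alone? The six carbons C1, C4, C10, C11, C5 and C8 form a ring, with double bonds between C1 and C4 and between C5 and C11. A methyl group stands on C11 and an aldehyde group on C5. The lactone bridge of C6 and O9 spans the ring from C8 to C10. On the right of the arrow stand carbon dioxide and a benzene ring that keeps the methyl and aldehyde groups. C8-C6 and C10-O9 break in this step, and the drawing shows no new sigma bond. The step drawn here, read from left to right, is a retro-Diels-Alder loss of carbon dioxide from the bicyclic adduct of a 2-pyrone and an alkyne.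

How much should the step release? The forecaster judged the driving force large because the products would be a benzene ring and stable linear carbon dioxide. What should that do to the transition state? The forecaster concluded that so strongly exothermic a fragmentation should have an early transition state, with both breaking bonds stretched only moderately. How hard should the climb be? It reasoned that the new benzene ring should ease the climb, and that two sigma bonds lengthening at once should still cost energy. Which bond should stretch the further? The forecaster reasoned that the shorter, more polar carbon-oxygen bond should reach rupture at a smaller elongation. It expected the carbon-carbon bond to be the longer of the two at the transition state.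

Each of these questions now needs its number, and the energies need a convention: barriers are counted from the reactant at its lowest located minimum; unless something else is named they are given in electronic energy, in the gas phase, at ωB97M-V/def2-TZVP//B3LYP-D3(BJ)/def2-SVP. For the whole step the calculation gives a -42.5 kcal/mol reaction energy in electronic energy between the separate, relaxed molecules of the two sides at ωB97M-V/def2-TZVP//B3LYP-D3(BJ)/def2-SVP in the gas phase. The path to the transition state has a barrier in electronic energy above the reactant at its lowest located minimum at ωB97M-V/def2-TZVP//B3LYP-D3(BJ)/def2-SVP in the gas phase that comes to 22.4 kcal/mol. The blind forecast of 28.0 kcal/mol for the barrier in electronic energy above the reactant at its lowest located minimum at ωB97M-V/def2-TZVP//B3LYP-D3(BJ)/def2-SVP in the gas phase lies 5.6 kcal/mol over the calculated value.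

What of the geometry? The carbon-carbon bond starts with C8-C6 measuring 1.55 Å at the reactant end of the path. The optimised structure then has C8-C6 measuring 1.75 Å at the transition state. The forecast of 2.30 Å for C8-C6 is 0.55 Å longer than the calculated value.

The same question goes to the carbon-oxygen bond, which starts with C10-O9 measuring 1.46 Å at the reactant end of the path. The saddle structure then shows C10-O9 measuring 1.94 Å at the transition state. The forecast of 2.10 Å for C10-O9 is 0.16 Å longer than the calculated value. The forecast that the carbon-carbon bond would be the longer of the two at the transition state does not hold: the carbon-oxygen bond is the longer.

Now the bond orders: the charges are IAO charges and the bond orders are of Wiberg's kind, in the IAO basis, at B3LYP-D3(BJ)/def2-SVP. What remains of the two breaking bonds? The calculation has a bond order of 0.64 for C8-C6 at the transition state beside a bond order of 0.44 for C10-O9. What of the ring itself? Its two drawn double bonds show a bond order of 1.68 for C1-C4 and a bond order of 1.58 for C5-C11. Its drawn single bonds at C10 show a bond order of 1.20 for C4-C10 and a bond order of 1.14 for C10-C11. How far has each breaking bond come? C8-C6 stands at 29% of its change in bond order, and C10-O9 stands at 51% of its change in bond order. On average the two breaking bonds stand at 40% of their change in bond order, with a synchronicity of 0.73 at the transition state. At the transition state, C10-O9 is further along than C8-C6. The path has a single stage. The blind forecast that the transition state would be early does not hold: this is a central transition state.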